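Which bonds have to be made and which have to be broken in `COC(=O)[c:1]1c(=O)o[cH:6][cH:3][cH:9]1.CS/[CH:8]=[CH:2]/C>>COC(=O)[C@:1]12C(=O)O[C@H:6]([CH:3]=[CH:9]1)[C@@H:8](SC)[C@@H:2]2C`?

Two bonds have to be made, C1-C2 and C6-C8. Each link drawn between atoms in the two reactants remains in the product, and the changes among those links are changes of drawn bond order. C2-C8 drops to a single bond, C1-C9 drops to a single bond, C3-C6 drops to a single bond, and C9-C3 rises to a double bond. As drawn, from left to right, this step is a Diels-Alder reaction of a 2-pyrone with an alkene.

The pyrone is a ring with a single oxygen atom in it. Going round from C1, you meet C9, C3, C6, the ring oxygen and the carbonyl carbon, which closes back onto C1. C1 carries a methyl ester group, while C9, C3 and C6 carry one hydrogen each. The alkene is drawn as the trans isomer: C8 carries a methylsulfanyl group and one hydrogen, and C2 carries a methyl group and one hydrogen.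

The product is a single bicyclic molecule. C1 and C6 are its bridgeheads, joined by three bridges of two atoms each: C9 and C3; C2 and C8; and the carbonyl carbon with the ring oxygen. C1 now has four carbon neighbours: the ester carbon, the carbonyl carbon, C9 and C2. C6 has the ring oxygen, C3, C8 and its hydrogen as neighbours. The methylsulfanyl group stands next to the bridgehead C6, and the methyl group next to the bridgehead C1. The drawing fixes the configuration at C1, C2, C6 and C8.

The geometries come from B3LYP-D3(BJ)/def2-SVP and stay the same at both levels; the comparison is of electronic energies in the gas phase; by reaction energy is meant the difference between the separate, relaxed molecules of the two sides. At M06-2X/def2-TZVP this step's reaction energy is -25.4 kcal/mol; at ωB97M-V/def2-TZVP it is -30.4 kcal/mol, a shift of -5.0 kcal/mol. Over 317 counted steps of this class, the shift has a median of -4.1 kcal/mol, eight of ten from -4.7 kcal/mol to -3.5 kcal/mol; among those counted, this step lies under that span. On a further step of the class, take 4.1 kcal/mol off the value at M06-2X/def2-TZVP, and the result estimates its reaction energy at ωB97M-V/def2-TZVP, give or take 0.6 kcal/mol, as far as that span reaches from the median; what the margin covers is the shift's spread among the counted steps, not the error of either level. For this step the rule yields -25.4 kcal/mol less 4.1 kcal/mol, that is -29.5 kcal/mol, against -30.4 kcal/mol at ωB97M-V/def2-TZVP, 0.9 kcal/mol away, outside the margin.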